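I take the step as drawn: `C[C:6]1=[CH:4]CC[CH:2]=[CH:7]1.c1coc([CH:8]=[O:5])n1>>C[C:6]1=[CH:7][C@@H:2]2CC[C@H:4]1[O:5][C@@H:8]2c1ncco1`. The six-membered ring of the diene carries a methyl group on C6, and C6 is bonded to C4. C2, at the other end of the diene, carries hydrogen and no substituent. C8 is an aldehyde carbon. It carries a five-membered ring with one oxygen and one nitrogen. O5 is the aldehyde oxygen. Two bonds must form: C2-C8 and C4-O5. C8-O5 drops to a single bond. C7-C6 rises to a double bond. C2-C7 and C6-C4 drop to single bonds. The reacting atoms close a ring of six atoms at the transition state, and its shape is endo.

The step drawn here, read from left to right, is a hetero-Diels-Alder reaction of a diene with a heterodienophile.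

I have three things to settle. How high is the barrier? How does its number move with the kind of energy? From where do I count it?

I fix my convention now: here the level is ωB97M-V/def2-TZVP//B3LYP-D3(BJ)/def2-SVP in the gas phase, energies are told in electronic energy and a barrier is measured from the separated molecules, save where something else is named. The saddle point comes with a 20.0 kcal/mol barrier at ωB97M-V/def2-TZVP//B3LYP-D3(BJ)/def2-SVP in the gas phase, in electronic energy, above the separated molecules.

Now I walk through the kinds of energy, one at a time. Zero-point energy is the vibrational energy a molecule keeps even at absolute zero. With that term I get a 21.7 kcal/mol barrier at ωB97M-V/def2-TZVP//B3LYP-D3(BJ)/def2-SVP in the gas phase, in electronic energy with zero-point energy, above the separated molecules. Enthalpy is next, and I write down a 21.1 kcal/mol barrier at ωB97M-V/def2-TZVP//B3LYP-D3(BJ)/def2-SVP in the gas phase, in enthalpy, above the separated molecules. Free energy brings me to a 34.7 kcal/mol barrier at ωB97M-V/def2-TZVP//B3LYP-D3(BJ)/def2-SVP in the gas phase, in free energy (harmonic, 1 atm), above the separated molecules. Treating the low modes gives a 35.5 kcal/mol barrier at ωB97M-V/def2-TZVP//B3LYP-D3(BJ)/def2-SVP in the gas phase, in free energy (low modes after Grimme, 1 atm), above the separated molecules. The standard state is my last switch. The harmonic route ends on a 32.8 kcal/mol barrier at ωB97M-V/def2-TZVP//B3LYP-D3(BJ)/def2-SVP in the gas phase, in free energy (harmonic, 1 M), above the separated molecules. The Grimme route ends on a 33.6 kcal/mol barrier at ωB97M-V/def2-TZVP//B3LYP-D3(BJ)/def2-SVP in the gas phase, in free energy (low modes after Grimme, 1 M), above the separated molecules.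

Now the zero. Two partners offer two starting points: the separated molecules and the complex they form. From the complex I have a 24.9 kcal/mol barrier at ωB97M-V/def2-TZVP//B3LYP-D3(BJ)/def2-SVP in the gas phase, in electronic energy, above the complex of the two partners. The same zero gives a 27.4 kcal/mol barrier at ωB97M-V/def2-TZVP//B3LYP-D3(BJ)/def2-SVP in the gas phase, in free energy (low modes after Grimme, 1 atm), above the complex of the two partners.

I step over to the level of the geometries and ask how far apart the two zeros lie. Counted from the complex of the two partners the barrier in electronic energy at B3LYP-D3(BJ)/def2-SVP in the gas phase is 7.1 kcal/mol higher than counted from the separated molecules. Keep basis-set superposition in mind: with a double-zeta basis, partners that sit close use each other's basis functions, so the complex and the saddle point both come out a few kcal/mol too low relative to the separated molecules.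

Where does the step lead? The calculation finds a reaction energy of -12.6 kcal/mol at B3LYP-D3(BJ)/def2-SVP in the gas phase, in electronic energy, between the minima at the two ends of the path. The step shows a reaction energy of -18.0 kcal/mol at ωB97M-V/def2-TZVP//B3LYP-D3(BJ)/def2-SVP in the gas phase, in electronic energy, between the minima at the two ends of the path.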